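The forecaster thought at first sight that the carbon-carbon double bond should be a poor partner for an incoming oxygen. The structures are these: `O=C1CC[CH:7]=[C:10]1Br.C1CC1[C:9](=[O:2])[O:5][OH:6]>>O=C1CC[C@@H:7]2[C@@:10]1(Br)[O:6]2.C1CC1[C:9]([OH:2])=[O:5]`. As drawn, from left to right, this step is an epoxidation of an alkene by a peracid (the Prilezhaev reaction). Partner A is `O=C1CC[CH:7]=[C:10]1Br`, which bears C7 and C10, and partner B is `[O:2]=[C:9]([O:5][OH:6])C1CC1`, which bears H6, O2, O5, O6 and C9.

What can be read off the drawing? C7 and C10 belong to a five-membered ring, C10 bears the bromine, and C10 is bonded to the ring carbonyl carbon. C7-O6 and C10-O6 form, H6-O2 forms, and O6-O5 and O6-H6 break.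

What, then, would the height of the barrier depend on? The forecaster reasoned that the ring carbonyl should pull electron density out of the double bond and that the bromine should pull away more. The forecaster argued that the peracid would rely on donation from the double bond into its weak peroxide bond, so both effects should raise the barrier. It also reasoned that two molecules combining would lose freedom of motion, and it added that cost to its estimate.

And the shape of the saddle point? The forecaster reasoned that O6 would have to come close to so poor an alkene before the peroxide bond let go. The forecaster reasoned that O6 should stay somewhat distant from C10 because that carbon carries the bromine and adjoins the carbonyl. The forecaster expected O6-H6 to be stretched but not broken. It concluded that partly formed carbon-oxygen bonds would balance a lengthened peroxide bond in a central transition state.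

Each of these claims has to be tested on its own, and the geometry comes before any energy. How close has O6 come to C10? The calculation places C10-O6 at 2.31 Å at the transition state. The forecast of 2.22 Å for C10-O6 was 0.09 Å too short, which counts as a hit. The other carbon needs the same question, and the comparison reads plainly: C10-O6 at the transition state, 2.31 Å, is longer than C7-O6, 1.84 Å.

What has happened to the hydrogen? The path begins with O6-H6 at 0.99 Å at the reactant end of the path, and the saddle point has O6-H6 at 1.01 Å at the transition state. The forecast of 1.15 Å for O6-H6 was 0.14 Å too long. Its new partner stands at a distance too, with H6-O2 at 1.63 Å. The peroxide bond needs checking as well: it begins with O6-O5 at 1.43 Å at the reactant end of the path and reaches O6-O5 at 1.82 Å at the transition state.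

Distances between different pairs of atoms cannot simply be set side by side, and a second yardstick is needed: the bond orders are of Wiberg's kind, in the IAO basis and the charges are IAO charges, at B3LYP-D3(BJ)/def2-SVP. For the bond at C7 and the peroxide bond, C7-O6 has made 48% of its change in bond order at the transition state and O6-O5 has made 47% of its change in bond order. For the bond at C10, C10-O6 has made 20% of its change in bond order. The two bonds to the hydrogen remain: O6-H6 has made 10% of its change in bond order, and H6-O2 has made 13% of its change in bond order. On average the several forming and breaking bonds stand at 28% of their change in bond order. The blind forecast that the transition state would be central does not hold: the saddle point is early. As for the sequence, along the path C7-O6 and O6-O5 change together.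

Only now comes the question of price. Unless something else is named, an energy here is a free energy (low modes after Grimme, 1 M) at ωB97M-V/def2-TZVP on geometries from B3LYP-D3(BJ)/def2-SVP in the gas phase and a barrier is counted from the separated molecules. What does each molecule pay to reach its shape at the saddle point? The electronic distortion energy of partner B at B3LYP-D3(BJ)/def2-SVP in the gas phase, 24.5 kcal/mol, is larger than that of partner A, 4.4 kcal/mol. Against that stands an electronic interaction energy of -14.6 kcal/mol between the two distorted partners at the transition state at B3LYP-D3(BJ)/def2-SVP in the gas phase. What does the whole step come to? It carries a reaction energy of -43.5 kcal/mol at ωB97M-V/def2-TZVP//B3LYP-D3(BJ)/def2-SVP in the gas phase, in free energy (low modes after Grimme, 1 M), between the separate, relaxed molecules of the two sides.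

How high is the barrier, and how much does the answer hang on the choice of functional? With the saddle point and the minima on both sides kept as optimised at B3LYP-D3(BJ)/def2-SVP, the barrier in free energy (low modes after Grimme, 1 M) above the separated molecules in the gas phase comes to 25.7 kcal/mol at B3LYP-D3(BJ)/def2-SVP, 30.2 kcal/mol at B3LYP/6-31G(d), 29.0 kcal/mol at B3LYP-D3(BJ)/def2-TZVP, 39.6 kcal/mol at ωB97X-D/def2-TZVP and 40.0 kcal/mol at ωB97M-V/def2-TZVP. The blind forecast of 31.0 kcal/mol for the barrier in free energy (low modes after Grimme, 1 M) above the separated molecules at ωB97M-V/def2-TZVP//B3LYP-D3(BJ)/def2-SVP in the gas phase was 9.0 kcal/mol too low.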